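Which bonds does this step change, and what margin should I keep on a further step of its class?

Begin with the groups at the reacting atoms in the drawing, `C[C:7]([O:4][CH2:6][C:2](c1ccccc1Cl)=[CH2:1])=[S:8]>>C[C:7](=[O:4])[S:8][CH2:1][C:2](c1ccccc1Cl)=[CH2:6]`. The step drawn here, read from left to right, is a [3,3] rearrangement of an O-allylic thiono compound to the S-allylic thiolo compound, drawn as one step. C7 bears a methyl group and is bonded to both O4 and S8. C2 bears a chlorophenyl group, with the chlorine on the ring carbon next to the one bonded to C2, and C2 is also bonded to both C1 and C6.

On the reactant side, S8 is doubly bonded to C7, O4 links C7 to the methylene carbon C6, and C1 is the methylene end of the double bond to C2. On the product side, O4 is doubly bonded to C7, S8 links C7 to the methylene carbon C1, and C6 is the methylene end of the double bond to C2.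

The new bond is S8-C1, and the bond that is gone is O4-C6. C7-O4 rises to a double bond, and S8-C7 drops to a single bond. C6-C2 rises to a double bond, and C2-C1 drops to a single bond.

One set of geometries, optimised at B3LYP-D3(BJ)/def2-SVP, serves both levels; each reaction energy is taken between the reactant and the product, each at its lowest located minimum; electronic energies in the gas phase are used throughout. The reaction energy of this step is -11.6 kcal/mol at M06-2X/def2-TZVP, -13.3 kcal/mol at ωB97M-V/def2-TZVP; that is a shift of -1.7 kcal/mol. Over 344 counted steps of this class, shifts run from -1.8 kcal/mol to -1.1 kcal/mol in eight cases of ten, with a median of -1.4 kcal/mol; this step is among those counted and lies inside that span. For a further step in this class, the reaction energy at ωB97M-V/def2-TZVP is estimated as the one at M06-2X/def2-TZVP less 1.4 kcal/mol, usually to within 0.4 kcal/mol (how far that span reaches from its median); the margin tells how well the one level can stand in for the other in this class, not how accurate either is. Worked on this step, -11.6 kcal/mol less 1.4 kcal/mol makes -13.0 kcal/mol, where ωB97M-V/def2-TZVP gives -13.3 kcal/mol, 0.3 kcal/mol away, inside the margin.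

How often such an estimate holds was counted on some computed cases of the class; for further cases it may hold less often.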